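`C/[CH:9]=[N+:5](/C)[O-:6].NC(=O)[CH:2]=[CH2:8]`

Let us draw the ring in which the bonds change, going round it atom by atom: C9, N5, O6, C2, C8, and back to C9. Those are five atoms, three from one molecule and two from the other. The three-atom part belongs to `C/[CH:9]=[N+:5](/C)[O-:6]`, where C9 is doubly bonded to N5, N5 carries the formal positive charge and a methyl group, and O6 carries the formal negative charge. The two-atom part belongs to `NC(=O)[CH:2]=[CH2:8]`, where C2 bears the amide group and C8 is the methylene end.

Now we read off what has to happen. C9-C8 forms, and O6-C2 forms. C9-N5 drops to a single bond, and C8-C2 drops to a single bond. What comes out is `C[C@H:9]1[N:5](C)[O:6][C@H:2](C(N)=O)[CH2:8]1`, with the amide group on the carbon next to the ring oxygen. The saddle point we are speaking of is the endo one, with the alkene partner s-cis.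

So much the drawing tells us. How high is the climb to this saddle point? And is there one number for it, or does the number depend on how we ask?

Before we write any energy on the board we fix our convention: the level is ωB97M-V/def2-TZVP//B3LYP-D3(BJ)/def2-SVP in the gas phase and the energies are given in electronic energy, unless something else is named; a barrier is counted from the separated molecules. With that settled, the calculation gives a barrier in electronic energy above the separated molecules at ωB97M-V/def2-TZVP//B3LYP-D3(BJ)/def2-SVP in the gas phase that comes to 9.5 kcal/mol.

Next we keep the geometries as they are and change only the level. Side by side, the barrier in electronic energy above the separated molecules in the gas phase, always with the saddle point and the minima on both sides as optimised at B3LYP-D3(BJ)/def2-SVP, comes to 2.6 kcal/mol at B3LYP-D3(BJ)/def2-SVP, 10.3 kcal/mol at B3LYP/6-31G(d), 5.0 kcal/mol at ωB97X-D/def2-SVP and 9.5 kcal/mol at ωB97M-V/def2-TZVP. Two of these we can also write as shifts against the level of the geometry itself. For one of them, set against B3LYP-D3(BJ)/def2-SVP, B3LYP/6-31G(d)//B3LYP-D3(BJ)/def2-SVP raises the barrier, counted from the separated molecules, by 7.8 kcal/mol, both in electronic energy in the gas phase. For the other, set against B3LYP-D3(BJ)/def2-SVP, ωB97X-D/def2-SVP//B3LYP-D3(BJ)/def2-SVP raises the barrier, counted from the separated molecules, by 2.5 kcal/mol, both in electronic energy in the gas phase.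

What remains is the medium, and here we have two solvents, each described by two continuum models. We begin with toluene: going from the gas phase to a conductor-like polarizable continuum model of toluene at B3LYP-D3(BJ)/def2-SVP, in electronic energy, raises the barrier, counted from the separated molecules, by 2.7 kcal/mol. In the second description of the same solvent, going from the gas phase to the SMD (solvation model based on density) continuum model of toluene at B3LYP-D3(BJ)/def2-SVP, in electronic energy, raises the barrier, counted from the separated molecules, by 2.9 kcal/mol. Then acetonitrile: going from the gas phase to a conductor-like polarizable continuum model of acetonitrile at B3LYP-D3(BJ)/def2-SVP, in electronic energy, raises the barrier, counted from the separated molecules, by 5.1 kcal/mol. And finally, going from the gas phase to the SMD (solvation model based on density) continuum model of acetonitrile at B3LYP-D3(BJ)/def2-SVP, in electronic energy, raises the barrier, counted from the separated molecules, by 4.5 kcal/mol.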